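We begin at the reactant end of the path, and we write the step on the whiteboard with labels on the reacting atoms: `CC(C)[C:8]#[CH:2].Cl[B:3](Cl)[Cl:5]>>CC(C)/[C:8](=[CH:2]/[Cl:5])[B:3](Cl)Cl`. As drawn, from left to right, this step is a haloboration of an alkyne, boron and the halogen adding to one side over four centres.

Let us read the left-hand side slowly. The alkyne has a triple bond between C8 and C2; C8 carries the isopropyl group and C2 carries the terminal hydrogen. The boron atom B3 holds three chlorines, and the one we have to watch is Cl5. Now the right-hand side. C8 holds B3 and the isopropyl group, C2 holds Cl5 and its hydrogen, and B3 keeps its two other chlorines. Reading across the arrow, C8-B3 forms, C2-Cl5 forms and B3-Cl5 breaks, while C8-C2 is triple on the left and double on the right. So we have four atoms to keep in view: C8, C2, B3 and Cl5. Two things stand open for us, and we take them up as we walk: the order in which these bonds change, and the place of the transition state on the path.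

First we agree on our terms. The level is B3LYP-D3(BJ)/def2-SVP in the gas phase and the energies are given in electronic energy, unless something else is named; a barrier is counted from the complex of the two partners. The bond orders are of Wiberg's kind, in the IAO basis.

We take the changing bonds as a group. Along the path the bonds change in one stage. Do they change together or one after the other? Along the path C8-B3 changes before B3-Cl5, and along the path C2-Cl5 and B3-Cl5 change together. Where does each bond reach the midpoint of its change? C8-B3 reaches half of its change at 31% of the stretch of the path in which the bonds change; C2-Cl5 reaches half of its change at 51% of that stretch; B3-Cl5 reaches half of its change at 55% of that stretch.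

And where on the way does the transition state lie? The transition state comes at 43% of that stretch. At that saddle point the calculation finds a barrier of 19.5 kcal/mol in electronic energy above the complex of the two partners at B3LYP-D3(BJ)/def2-SVP in the gas phase, and beside it stands a barrier of 21.7 kcal/mol in electronic energy above the complex of the two partners at ωB97M-V/def2-TZVP//B3LYP-D3(BJ)/def2-SVP in the gas phase. How far have the bonds come at that point? The three forming and breaking bonds have made 45% of their change in bond order at the transition state, on average: by that measure (under 40% early, over 60% late) it is central; where it lies on the way, in per cent of the stretch, is another measure. Of the two new bonds, which has come further at the transition state? C8-B3 is further along than C2-Cl5 at the transition state.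

Now we look at Cl5, which B3 holds on the left of the drawing and C2 holds on the right. At 50% of the stretch of the path in which the bonds change the electronic energy at B3LYP-D3(BJ)/def2-SVP in the gas phase is 18.3 kcal/mol above the complex of the two partners, with C8-B3 at 1.62 Å (bond order 0.77), C2-Cl5 at 2.23 Å (0.51), B3-Cl5 at 2.02 Å (0.68). We keep our eyes on C2-Cl5 and B3-Cl5. At 99% of that stretch the energy is -5.7 kcal/mol, with C8-B3 at 1.55 Å (bond order 0.95), C2-Cl5 at 1.78 Å (1.00), B3-Cl5 at 2.70 Å (0.10). The point at 99% of that stretch is not the path's end: its energy stands 6.2 kcal/mol above the minimum at the product end of the path. The calculation gives a reaction energy in electronic energy between the minima at the two ends of the path at B3LYP-D3(BJ)/def2-SVP in the gas phase that comes to -11.9 kcal/mol.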